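Take the bonds to be made and broken in `[CH:5]#[N+:8][CH2-:6].CO/[CH:1]=[CH:2]/C#N>>CO[C@H:1]1[CH2:6][N:8]=[CH:5][C@@H:2]1C#N`: no bond breaks outright, C5-C2 forms, C6-C1 forms, and C2-C1 drops to a single bond. As drawn, from left to right, this step is a 1,3-dipolar cycloaddition of a nitrile ylide to an alkene. What are you starting from? The nitrile ylide `[CH:5]#[N+:8][CH2-:6]` is a chain of three heavy atoms. C5 carries one hydrogen and a triple bond to N8, N8 carries the positive formal charge, and C6 is a methylene end with the negative formal charge. And the partner? The alkene `CO/[CH:1]=[CH:2]/C#N` has one hydrogen on each carbon of its double bond. C1 bears a methoxy group, C2 bears a cyano group, and you see the two groups drawn trans across C2-C1. Which end meets which carbon? Read it off the labels. C5, the carbon with the hydrogen, joins C2, the carbon with the cyano group. C6, the methylene end, joins C1, the carbon with the methoxy group. Each end of the ylide finds one alkene carbon, and the nitrogen N8 takes no new partner. Do the substituents take part? As drawn, the oxygen of the methoxy group and the triple bond of the cyano group stay as they were. What do you have in `CO[C@H:1]1[CH2:6][N:8]=[CH:5][C@@H:2]1C#N`? A new five-membered ring, closed by the two new bonds, with a carbon-nitrogen double bond between N8 and C5 and the formal charges gone from the drawing. C1 now bears the methoxy group and C6, C2 the cyano group and C5, and each of the two is a stereocentre. On geometries from B3LYP-D3(BJ)/def2-SVP throughout: electronic energies in the gas phase, with barriers from the separated molecules. From B3LYP-D3(BJ)/def2-SVP to B3LYP-D3(BJ)/def2-TZVP this step's barrier goes from 7.4 kcal/mol to 8.3 kcal/mol: by +0.9 kcal/mol. Among the 104 steps of its class computed alike the median move is +1.8 kcal/mol; between +1.4 kcal/mol and +2.2 kcal/mol lie eight of ten: this step lies under the lower end of that span. The barrier at B3LYP-D3(BJ)/def2-SVP with the class's median added came within 0.4 kcal/mol of the barrier at B3LYP-D3(BJ)/def2-TZVP in eight of ten or more of these steps: allow for as much on a next step of the class. For this step the sum did not come within the allowance: 9.2 kcal/mol, 0.9 kcal/mol from its barrier at B3LYP-D3(BJ)/def2-TZVP; without the median added the miss is 0.9 kcal/mol; this step is one of the 104 steps counted.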